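Which bonds have to be made and broken in `C/[CH:7]=[N+:5](/C)[O-:6].N#CC[N:4]=[CH2:3]>>C[C@H:7]1[N:5](C)[O:6][N:4](CC#N)[CH2:3]1`, and what can I say about its barrier?

Two bonds have to be made, C7-C3 and O6-N4, and the double bonds C7-N5 and C3-N4 each drop to a single bond. As drawn, from left to right, this step is a 1,3-dipolar cycloaddition of a nitrone to an imine. This way round is one of two ways in which these two partners could add; calculation alone does not settle which way such partners take in an experiment.

Start with the nitrone, `C/[CH:7]=[N+:5](/C)[O-:6]`. C7 carries a methyl group and one hydrogen. N5 carries a methyl group of its own and the formal positive charge, and O6, bonded to N5 alone, carries the formal negative charge. The imine, `N#CC[N:4]=[CH2:3]`, brings a methylene end, C3, and its nitrogen, N4, carries a cyanomethyl group. The new bonds close a five-membered ring in the product, `C[C@H:7]1[N:5](C)[O:6][N:4](CC#N)[CH2:3]1`, made of C7, N5, O6, N4 and C3, and both formal charges are gone. C7 is now a stereocentre, drawn with a defined configuration, C3 is a ring methylene, and O6 stands between the two nitrogens, N5 and N4, each with three single bonds.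

Gas phase, electronic energies, barriers from the separated molecules; the geometries come from B3LYP-D3(BJ)/def2-SVP. This step's barrier reads 13.5 kcal/mol at B3LYP-D3(BJ)/def2-SVP and 20.7 kcal/mol at ωB97M-V/def2-TZVP, a move by +7.2 kcal/mol. The median move among 65 steps of its class computed alike is +3.3 kcal/mol; eight of ten moves range from +2.1 kcal/mol to +4.5 kcal/mol: this step lies over the upper end of that span. The barrier at B3LYP-D3(BJ)/def2-SVP with the class's median added came within 1.2 kcal/mol of the barrier at ωB97M-V/def2-TZVP in eight of ten or more of these steps: allow for as much on a next step of the class. With no median added, this step's two barriers, 13.5 kcal/mol and 20.7 kcal/mol, are 7.2 kcal/mol apart; the median puts the sum at 16.8 kcal/mol, a distance of 3.9 kcal/mol: outside the allowance. This step is not among the 65 steps counted.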